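The first partner, `CC(=O)/[CH:8]=[N+:9](/C)[O-:6]`, is built around three reacting atoms in a row: C8, N9 and O6. C8 carries a hydrogen and an acetyl group, N9 carries a methyl group and the formal positive charge, and O6 carries the formal negative charge. The second partner, `O=C[CH:4]=[CH2:2]`, is an alkene. Its end C2 is a plain methylene carbon, while C4 bears a formyl group.

The product is `CC(=O)[C@@H:8]1[N:9](C)[O:6][C@@H:4](C=O)[CH2:2]1`, a ring of five atoms as drawn. Reading the two sides against each other, C8-C2 forms and O6-C4 forms. C8-N9 drops to a single bond, and C2-C4 drops to a single bond as well. The acetyl group stays on C8 and the formyl group stays on C4, next to the ring oxygen. In the calculation the reacting atoms form a ring of five atoms at the transition state, and its shape is endo.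

Three questions are open. Where do the atoms of the two new bonds stand at points along the path? Where on the path does the transition state lie, and how high is it? Do the two new bonds change together or one after the other?

Two conventions come in here. For the energies, the level is B3LYP-D3(BJ)/def2-SVP in the gas phase and the energies are given in electronic energy, unless something else is named; a barrier is counted from the complex of the two partners. For the bonds, the bond orders are of Wiberg's kind, in the IAO basis and the charges are IAO charges.

Start near the reactant end and look at the two gaps, the one between the carbons and the one between oxygen and carbon. In the calculation, at 24% of the stretch of the path in which the bonds change the electronic energy at B3LYP-D3(BJ)/def2-SVP in the gas phase is 8.3 kcal/mol above the complex of the two partners, with C8-C2 at 2.33 Å (bond order 0.20), O6-C4 at 2.42 Å (0.12).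

Where is the top of the path? On the computed path, the transition state lies at 45% of the stretch of the path in which the bonds change. By the measure of the bonds, judged by how far the bond changes have come, the transition state is early.

How high is that top? The path's own answer is a barrier of 12.2 kcal/mol in electronic energy above the complex of the two partners at B3LYP-D3(BJ)/def2-SVP in the gas phase. On the same geometries, the second method yields a barrier of 15.5 kcal/mol in electronic energy above the complex of the two partners at ωB97M-V/def2-TZVP//B3LYP-D3(BJ)/def2-SVP in the gas phase.

Is there any stop on the way across? The computed profile says that the path has a single stage.

Now the sequence of the two new bonds. Which of them stands where at the top? The bond orders show that at the transition state, C8-C2 is further along than O6-C4. As for the whole path, along the path C8-C2 changes before O6-C4. Each bond has its own mark on the path: C8-C2 reaches half of its change at 45% of the stretch of the path in which the bonds change, and O6-C4 reaches half of its change at 67% of that stretch.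

What remains is the product end. The thing to look at there is again the pair of contacts that close the ring, now with the energy counted against the same complex. Close to the end of the stretch, at 97% of the stretch of the path in which the bonds change the electronic energy at B3LYP-D3(BJ)/def2-SVP in the gas phase is 8.7 kcal/mol below the complex of the two partners, with C8-C2 at 1.57 Å (bond order 0.94), O6-C4 at 1.56 Å (0.84).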